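Which bonds have to be broken and which made, and between which labelled atoms, in `O=[C:1]1[O:3][CH2:7][C@H:5]1OC(F)(F)F>>O=[C:1]=[O:3].FC(F)(F)O[CH:5]=[CH2:7]`?

The step drawn here, read from left to right, is a loss of carbon dioxide from a beta-lactone ([2+2] cycloreversion to an alkene).

Two bonds break: C5-C1 and C7-O3. No pair of atoms that stands apart in the reactant is bonded in the products. C5-C7 rises to a double bond, and O3-C1 rises to a double bond.

What is the molecule on the left? `O=[C:1]1[O:3][CH2:7][C@H:5]1OC(F)(F)F` is a beta-lactone, a four-membered ring of three carbons and one oxygen. C1 is its carbonyl carbon, bonded to O3 and C5, and C7 is a methylene carbon between O3 and C5.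

What sits at the reacting atoms? C5 bears one hydrogen and a trifluoromethoxy group, and it is a stereocentre as drawn. C7 bears two hydrogens. C1 bears the carbonyl oxygen outside the ring.

What stands on the right? `O=[C:1]=[O:3]` is carbon dioxide, its carbon C1 doubly bonded to O3 and to the former carbonyl oxygen. `[CH2:7]=[CH:5]OC(F)(F)F` is trifluoromethyl vinyl ether: C5 and C7 are its two alkene carbons, with the trifluoromethoxy group on C5 and C7 a terminal methylene. On this side C5 is no stereocentre.

The geometries come from B3LYP-D3(BJ)/def2-SVP and stay the same at both levels; a reaction energy is the difference between the separate, relaxed molecules of the two sides; all energies are electronic energies in the gas phase.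

The reaction energy of this step is -17.7 kcal/mol at M06-2X/def2-TZVP, -16.4 kcal/mol at ωB97M-V/def2-TZVP, a shift of +1.3 kcal/mol.

Over 172 counted steps of this class, the same change of level shifts the reaction energy by +1.9 kcal/mol in the median, by +1.2 kcal/mol to +2.3 kcal/mol in eight of ten; among those counted, this step lies inside that span.

With a further step of this class in hand, the estimate of the reaction energy at ωB97M-V/def2-TZVP is the value at M06-2X/def2-TZVP plus 1.9 kcal/mol, usually to within 0.7 kcal/mol, that span's farthest reach from its median; the margin is on the shift between the two levels alone, not on how accurate either level is.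

Applied to this step, the rule turns -17.7 kcal/mol into -15.8 kcal/mol (plus 1.9 kcal/mol); the value computed at ωB97M-V/def2-TZVP is -16.4 kcal/mol; 0.6 kcal/mol apart, inside the margin.

How often such an estimate holds was counted on some computed cases of the class; for further cases it may hold less often.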